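The methyl member: `C[N:6]=[N+:4]=[N-:8].COC(=O)OC[C:1]#[CH:2]>>COC(=O)OC[c:1]1[n:6](C)[n:4][n:8][cH:2]1`. The allyl member: `C=CC[N:6]=[N+:4]=[N-:8].COC(=O)OC[C:1]#[CH:2]>>C=CC[n:6]1[n:4][n:8][cH:2][c:1]1COC(=O)OC`. One class holds both reactions shown: taken from left to right as drawn, either one is a 1,3-dipolar cycloaddition of an azide to an alkyne.

A single change separates the two: the methyl member has a methyl group on N6 of the azide, the allyl member an allyl group on that same atom. On the left-hand side of each reaction stand two separate molecules. One is the azide, with its three nitrogens in the chain N6, N4, N8. The other is the alkyne: C2 is its terminal carbon and bears hydrogen, and C1 bears a methylene linked through oxygen to the methyl carbonate group. On the right-hand side of each stands one molecule, a triazole, whose five-membered ring runs N6, N4, N8, C2, C1. N6-C1 and N8-C2 are the two new bonds. No two atoms bonded on the left are apart on the right. C1-C2, a triple bond on the left, is a ring bond on the right, and N4-N8 goes from a link in the azide chain to a ring bond. The varied group sits directly on N6, an atom whose bonds change, on both sides; on the right-hand side that atom is the ring nitrogen next to C1, which bears the carbonate chain. In the allyl member the group's carbon-carbon double bond lies one methylene away from N6.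

What is compared throughout is the electronic reaction energy in the gas phase; structures are not part of the comparison: reactants and products are those optimised at B3LYP-D3(BJ)/def2-SVP for both levels; two reaction energies within 1.0 kcal/mol of each other are too close to call; otherwise the more negative one is named as the lower; right-hand side less left-hand side, taken between the separate, relaxed molecules of the two sides: that is either member's reaction energy. At B3LYP-D3(BJ)/def2-SVP, -79.1 kcal/mol is computed as the reaction energy of the methyl member, -80.7 kcal/mol as that of the allyl member; the allyl member's reaction energy is the lower of the two, by 1.6 kcal/mol. At B3LYP-D3(BJ)/def2-TZVP the methyl member shows a reaction energy of -70.3 kcal/mol, the allyl member one of -70.9 kcal/mol: a difference of 0.6 kcal/mol, too close to call. On paper, the allyl member's reaction forwards and the methyl member's backwards add up to an exchange, whose energy is the allyl member's reaction energy less the methyl member's. On going from B3LYP-D3(BJ)/def2-SVP to B3LYP-D3(BJ)/def2-TZVP the reaction energy of the methyl member shifts by +8.8 kcal/mol, the one of the allyl member by +9.8 kcal/mol; the difference between the two changes by 1.0 kcal/mol, from -1.6 kcal/mol to -0.6 kcal/mol. For this class the count runs over 420 pairs, which draw on 327 reactions: the median sizes are 8.3 kcal/mol for the shift of a reaction energy and 0.5 kcal/mol for the change of a difference; in eight pairs out of ten the change stays at 0.9 kcal/mol or less; ranking is possible at B3LYP-D3(BJ)/def2-SVP for 264 pairs: at B3LYP-D3(BJ)/def2-TZVP the ranking comes out the same in 236, opposite in none, too close to call in 28; this pair is part of that count. In the case of one more pair from this class, no correction is applied: the difference at B3LYP-D3(BJ)/def2-SVP is taken over at B3LYP-D3(BJ)/def2-TZVP, and eight times out of ten that misses by 0.9 kcal/mol or less; the lower member stays the lower in 236 of 264 pairs that can be ranked; the 0.5 kcal/mol of a difference compares with 8.3 kcal/mol for a reaction energy on its own: at least double; the accuracy of either level is not what these counts test. The rule, applied to this pair, misses by 1.0 kcal/mol, outside the 0.9 kcal/mol allowed; and a ranking is possible at B3LYP-D3(BJ)/def2-SVP (the allyl member lower) but not at B3LYP-D3(BJ)/def2-TZVP.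

How often such an estimate holds was counted on some computed cases of the class; for further cases it may hold less often.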